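Start from the drawing: `Clc1ccc([C:8]2=[CH:9][CH2:2][S:1][CH:6]=[CH:4]2)cc1>>Clc1ccc(/[C:8]([CH:9]=[CH2:2])=[CH:4]/[CH:6]=[S:1])cc1`. One bond has to break, S1-C2, and no bond between separate atoms has to form. The reactant has a ring of six atoms: S1, C2, C9, C8, C4 and C6. C8 carries the chlorophenyl group. As drawn, S1-C6, C2-C9 and C8-C4 each rise to a double bond. C9-C8 and C4-C6 each drop to a single bond. The step drawn here, read from left to right, is a six-electron ring opening of a 2H-thiopyran, in which the bond from sulfur to the saturated ring carbon breaks, to an open-chain thiocarbonyl compound with a cis middle double bond.

I take my geometries from B3LYP-D3(BJ)/def2-SVP in the gas phase: the saddle point and the minima on both sides were optimised there, and every other level is a single point on them. How high is the barrier at that level? How far does the number differ at each other level? What happens to the reaction energy from level to level? I fix the convention now: read every energy as electronic energy at B3LYP-D3(BJ)/def2-SVP in the gas phase unless the sentence names something else, and every barrier as measured from the reactant at its lowest located minimum.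

I begin with a barrier of 24.7 kcal/mol in electronic energy above the reactant at its lowest located minimum at B3LYP-D3(BJ)/def2-SVP in the gas phase. The two minima have a reaction energy of 14.4 kcal/mol in electronic energy between the reactant and the product, each at its lowest located minimum at B3LYP-D3(BJ)/def2-SVP in the gas phase.

Now I change only the basis set and keep everything else. The step has a barrier of 24.5 kcal/mol in electronic energy above the reactant at its lowest located minimum at B3LYP-D3(BJ)/6-31G(d)//B3LYP-D3(BJ)/def2-SVP in the gas phase. Its two minima have a reaction energy of 13.0 kcal/mol in electronic energy between the reactant and the product, each at its lowest located minimum at B3LYP-D3(BJ)/6-31G(d)//B3LYP-D3(BJ)/def2-SVP in the gas phase. In electronic energy in the gas phase, the change from B3LYP-D3(BJ)/def2-SVP to B3LYP-D3(BJ)/6-31G(d)//B3LYP-D3(BJ)/def2-SVP moves the barrier, counted from the reactant at its lowest located minimum, by 0.2 kcal/mol, which counts as about the same.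

Next I go back to the original basis set and change the functional. I note a barrier of 31.1 kcal/mol in electronic energy above the reactant at its lowest located minimum at ωB97X-D/def2-SVP//B3LYP-D3(BJ)/def2-SVP in the gas phase. Beside it stands a reaction energy of 18.6 kcal/mol in electronic energy between the reactant and the product, each at its lowest located minimum at ωB97X-D/def2-SVP//B3LYP-D3(BJ)/def2-SVP in the gas phase. In electronic energy in the gas phase, the change from B3LYP-D3(BJ)/def2-SVP to ωB97X-D/def2-SVP//B3LYP-D3(BJ)/def2-SVP raises the barrier, counted from the reactant at its lowest located minimum, by 6.4 kcal/mol.

I hold that functional and change the basis set. The saddle point now stands at a barrier of 31.9 kcal/mol in electronic energy above the reactant at its lowest located minimum at ωB97X-D/def2-TZVP//B3LYP-D3(BJ)/def2-SVP in the gas phase. For the minima I write a reaction energy of 18.4 kcal/mol in electronic energy between the reactant and the product, each at its lowest located minimum at ωB97X-D/def2-TZVP//B3LYP-D3(BJ)/def2-SVP in the gas phase. In electronic energy in the gas phase, the change from B3LYP-D3(BJ)/def2-SVP to ωB97X-D/def2-TZVP//B3LYP-D3(BJ)/def2-SVP raises the barrier, counted from the reactant at its lowest located minimum, by 7.2 kcal/mol.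

I keep that basis set and take another functional. The step has a barrier of 31.6 kcal/mol in electronic energy above the reactant at its lowest located minimum at M06-2X/def2-TZVP//B3LYP-D3(BJ)/def2-SVP in the gas phase. The minima have a reaction energy of 18.3 kcal/mol in electronic energy between the reactant and the product, each at its lowest located minimum at M06-2X/def2-TZVP//B3LYP-D3(BJ)/def2-SVP in the gas phase. In electronic energy in the gas phase, the change from B3LYP-D3(BJ)/def2-SVP to M06-2X/def2-TZVP//B3LYP-D3(BJ)/def2-SVP raises the barrier, counted from the reactant at its lowest located minimum, by 6.9 kcal/mol.

One level remains. I write down a barrier of 32.8 kcal/mol in electronic energy above the reactant at its lowest located minimum at ωB97M-V/def2-TZVP//B3LYP-D3(BJ)/def2-SVP in the gas phase. With it goes a reaction energy of 19.7 kcal/mol in electronic energy between the reactant and the product, each at its lowest located minimum at ωB97M-V/def2-TZVP//B3LYP-D3(BJ)/def2-SVP in the gas phase. In electronic energy in the gas phase, the change from B3LYP-D3(BJ)/def2-SVP to ωB97M-V/def2-TZVP//B3LYP-D3(BJ)/def2-SVP raises the barrier, counted from the reactant at its lowest located minimum, by 8.1 kcal/mol.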